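The bonds to make and break come straight from the drawing `CO/[CH:9]=[CH:2]/[CH2:7][SiH:5](C)C>>CO[C@@H:9]([CH:2]=[CH2:7])[SiH:5](C)C`: Si5-C9 forms and Si5-C7 breaks. The step drawn here, read from left to right, is a 1,3-silyl shift of an allylsilane. Silicon keeps its hydrogen and its two methyl groups from start to finish, and the one thing it swaps is its carbon partner: it is bonded to C7 in the reactant and to C9 in the product. The carbon chain has to settle up for that swap. C2-C9 drops to a single bond and C7-C2 rises to a double bond. C9 keeps its methoxy group and its hydrogen, and in the product it carries four different groups, while C7 becomes the methylene end of a terminal double bond.

A synthetic chemist wants two things from a calculation here. How high is the saddle point between these two structures, and how does the product side stand against the reactant side? And how far do those numbers differ when the same structures go to another level?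

The saddle point and the minima on both sides were optimised at B3LYP-D3(BJ)/def2-SVP in the gas phase, and every other level here is a single point on those geometries. What follows is electronic energy at B3LYP-D3(BJ)/def2-SVP in the gas phase wherever nothing else is named, with each barrier counted from the reactant at its lowest located minimum. For this step the calculation finds a 57.5 kcal/mol barrier in electronic energy above the reactant at its lowest located minimum at B3LYP-D3(BJ)/def2-SVP in the gas phase. The product side comes with an 8.2 kcal/mol reaction energy in electronic energy between the separate, relaxed molecules of the two sides at B3LYP-D3(BJ)/def2-SVP in the gas phase.

Next come the same structures with the same basis set and the dispersion term left out. This single point gives a 59.4 kcal/mol barrier in electronic energy above the reactant at its lowest located minimum at B3LYP/def2-SVP//B3LYP-D3(BJ)/def2-SVP in the gas phase. For the two ends of the step it gives an 8.6 kcal/mol reaction energy in electronic energy between the separate, relaxed molecules of the two sides at B3LYP/def2-SVP//B3LYP-D3(BJ)/def2-SVP in the gas phase. At B3LYP-D3(BJ)/def2-SVP, in electronic energy, the D3(BJ) dispersion term lowers the barrier, counted from the reactant at its lowest located minimum, by 1.8 kcal/mol.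

The last level differs from the geometry's own in both method and basis set. What does M06-2X/def2-TZVP give for the same saddle point? The step comes out with a 54.5 kcal/mol barrier in electronic energy above the reactant at its lowest located minimum at M06-2X/def2-TZVP//B3LYP-D3(BJ)/def2-SVP in the gas phase. Its figure for the two ends is an 8.0 kcal/mol reaction energy in electronic energy between the separate, relaxed molecules of the two sides at M06-2X/def2-TZVP//B3LYP-D3(BJ)/def2-SVP in the gas phase. Set against B3LYP-D3(BJ)/def2-SVP, M06-2X/def2-TZVP//B3LYP-D3(BJ)/def2-SVP lowers the barrier, counted from the reactant at its lowest located minimum, by 3.0 kcal/mol, both in electronic energy in the gas phase.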